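`O=c1o[cH:1][cH:7][cH:3][cH:2]1.C1CC1[CH:5]=[CH2:9]>>O=C1O[C@H:1]2[CH:7]=[CH:3][C@@H:2]1[CH2:9][C@H:5]2C1CC1`

`O=c1o[cH:1][cH:7][cH:3][cH:2]1.COC(OC)[CH:5]=[CH2:9]>>COC(OC)[C@H:5]1[C@H:1]2OC(=O)[C@H:2]([CH:3]=[CH:7]2)[CH2:9]1`

As drawn, from left to right, either reaction is a Diels-Alder reaction of a 2-pyrone with an alkene.

Same in both reactions: the pyrone partner, a six-membered ring of one ring oxygen, a carbonyl carbon and four further carbons, each carrying a hydrogen. Going round the ring from the oxygen, the atoms are C1, C7, C3, C2 and then the carbonyl carbon. Also the same: the alkene unit, with C5 double-bonded to C9, a methylene end. Two bonds form, C2-C9 and C1-C5, and no bond breaks as drawn. C2-C3 drops to a single bond, C7-C1 drops to a single bond, and C9-C5 drops to a single bond, while C3-C7 rises to a double bond.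

The one change is the group on C5. The cyclopropyl member has a three-membered carbon ring there, and the dimethoxymethyl member has a carbon bearing two methoxy groups and a hydrogen. In both members the group sits directly on an atom that gains a bond.

Each product is a bicyclic lactone. Bridgeheads C1 and C2 are linked by three two-atom bridges: the ring oxygen with the carbonyl carbon, C7 with C3, and C5 with C9. The group stays on C5, drawn unchanged.

The geometries come from the gas phase for both media; either member's barrier starts from the separated molecules; electronic energy and the level B3LYP-D3(BJ)/def2-SVP apply to every barrier here; gaps of 1.0 kcal/mol or less are left uncalled.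

For the cyclopropyl member the barrier in the gas phase is 17.6 kcal/mol, for the dimethoxymethyl member it is 12.9 kcal/mol: the two lie 4.7 kcal/mol apart, and the dimethoxymethyl member has the lower barrier.

In a conductor-like polarizable continuum model of toluene one finds a barrier of 18.0 kcal/mol for the cyclopropyl member and of 13.7 kcal/mol for the dimethoxymethyl member; between the two lies a gap of 4.3 kcal/mol, the dimethoxymethyl member being the lower.

From the gas phase to the conductor-like model of toluene the cyclopropyl member's barrier moves by +0.4 kcal/mol and the dimethoxymethyl member's by +0.8 kcal/mol; taken as the dimethoxymethyl member's barrier less the cyclopropyl member's, the gap is -4.7 kcal/mol in the gas phase and -4.3 kcal/mol in the conductor-like model of toluene, a move of 0.4 kcal/mol.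

Taking the counted pairs of the class together, 183 pairs of 132 reactions, 0.3 kcal/mol is the median size of a barrier's move and 0.3 kcal/mol that of a gap's; eight of ten gaps move by 0.6 kcal/mol or less; counted over the 132 pairs whose gap is called in the gas phase: the same order in the conductor-like model of toluene in 124, the other order in none, too close to call in 8; this pair is among those counted.

For a further pair of this class, what the gap is in the gas phase serves as the estimate in the conductor-like model of toluene, and eight of ten stay within 0.6 kcal/mol of that; a barrier's own median move, 0.3 kcal/mol, does not exceed a gap's 0.3 kcal/mol; these numbers are on the change of medium alone, not on how true the continuum model is.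

For this pair the gap's move is 0.4 kcal/mol: within the 0.6 kcal/mol that covers eight cases of ten; the pair's order holds: the dimethoxymethyl member has the lower barrier in the gas phase and in the conductor-like model of toluene.

How often such an estimate holds was counted on some computed cases of the class; for further cases it may hold less often.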